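At the reactant end of the path, before any bond has started to change, the species is the cation on the left of the reaction as drawn: `[OH+]=[C:7]([CH:3]=[CH2:5])[C:4](c1ccoc1)=[CH2:1]>>O[C:7]1=[C:4](c2ccoc2)[CH2:1][CH2:5][CH+:3]1`. The step drawn here, read from left to right, is a Nazarov cyclisation. The carbon skeleton of the reactant `[CH2:5]=[CH:3][C:7](=[OH+])[C:4](=[CH2:1])c1ccoc1` is an open chain of five atoms, read in the order C5, C3, C7, C4, C1. Its central atom, C7, carries the oxygen through a double bond as drawn, and that oxygen bears one hydrogen and the formal positive charge. On one side of C7 stands a vinyl group: C3 is a carbon with one hydrogen, C5 is a terminal methylene carbon, and a double bond joins them. On the other side stands C4, which has no hydrogen. It carries a furan ring and is joined by a double bond to C1, a second terminal methylene carbon. The furan ring is attached through a ring carbon that has no bond to the ring oxygen, and it stands unchanged on both sides of the arrow.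

The two ends of the chain, C5 and C1, each bear two hydrogens and no other group, and they share no bond in the reactant. The furan ring stands on C4, the neighbour of C1, whereas C3, the neighbour of C5, bears a hydrogen and no other group. The step has one forming bond: C5-C1 forms. C5-C3 drops to a single bond, and C4-C1 drops to a single bond. The two ends of the chain become joined, so a ring closes. The product `O[C:7]1=[C:4](c2ccoc2)[CH2:1][CH2:5][CH+:3]1` contains a five-membered carbocycle beside the unchanged furan ring. Its carbocycle runs through C7, C4, C1, C5 and C3 and back to C7. C1 and C5 are now neighbouring methylene carbons of that ring. C7 carries a neutral hydroxyl group as drawn, and C4 keeps the furan ring. The double bond of the carbocycle joins these two substituted carbons. The formal positive charge, drawn on the oxygen in the reactant, is drawn in the product on C3, the ring carbon with one hydrogen, which stands between C5 and C7.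

At B3LYP-D3(BJ)/def2-SVP in the gas phase: electronic energies, counted from the minimum at the reactant end of the path; a bond's progress is the share made of its change in Wiberg bond order between the path's two ends. This step's barrier is 8.5 kcal/mol and its reaction energy -29.2 kcal/mol. The saddle point in numbers: C5-C1 2.31 Å (bond order 0.34). There the forming bond has come 30% of its way; in its class, 48 steps computed alike, the median is 43% and eight of ten lie between 32% and 51%: this step lies under the lower end of that span. These steps split at their median reaction energy, -4.2 kcal/mol: the half with the lower reaction energies has its saddle points at a median of 36%, the other half at 48%: in this class the bonds have come less far at the saddle points of the steps with the lower reaction energies; this step is of the half with the lower reaction energies. Three classes, computed alike and ordered by their median reaction energies, each with that median and, behind it, the median of how far the bonds have come at its saddle points: 662 steps of the kind a 1,3-dipolar cycloaddition of a nitrile sulfide to an alkene: -34.8 kcal/mol, 27%; 111 steps of the kind a Chapman rearrangement: -18.7 kcal/mol, 46%; this step's own class, 48 steps: -4.2 kcal/mol, 43%. A next step of this step's class has 11 points to allow for around the class's median: eight of ten or more of its steps keep within that; less far the lower that next step's reaction energy. At the more reliable ωB97M-V/def2-TZVP the median reaction energy for the 1,3-dipolar cycloaddition of a nitrile sulfide to an alkene would be about -45 kcal/mol in place of -34.8 kcal/mol.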